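Which bonds change in the step `CO/[CH:6]=[CH:1]/[CH:9]=[CH:3]/C.c1coc([CH:2]=[O:8])n1>>CO[C@@H:6]1[CH:1]=[CH:9][C@H:3](C)[C@@H:2](c2ncco2)[O:8]1`, how far have they come at the transition state, and how high is its barrier? C6 carries a methoxy group and C3 carries a methyl group, at the two ends of the chain that runs from C6 through C1 and C9 to C3. C2 is the aldehyde carbon and O8 its oxygen. The aldehyde group hangs on a five-membered ring with one oxygen and one nitrogen. As drawn, from left to right, this step is a hetero-Diels-Alder reaction of a diene with a heterodienophile. Partner A is `C/[CH:3]=[CH:9]/[CH:1]=[CH:6]/OC`, which bears C1, C3, C6 and C9, and partner B is `[O:8]=[CH:2]c1ncco1`, which bears C2 and O8.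

Two bonds form, C3-C2 and C6-O8. C9-C1 rises to a double bond, while C3-C9, C1-C6 and C2-O8 each become a single bond, as the product `CO[C@@H]1C=C[C@H](C)[C@@H](c2ncco2)O1` shows. Does the path pass through an intermediate? Along the path the bonds change in one stage.

How long are the new bonds at the saddle point? There the reacting atoms form a ring of six atoms, and the path is exo. The optimised structure has lengths of 2.07 Å for C3-C2 and 1.99 Å for C6-O8 at the transition state. The product end of the path has a C3-C2 distance of 1.54 Å at the product end of the path and a C6-O8 distance of 1.41 Å. The charges are IAO charges and the bond orders are of Wiberg's kind, in the IAO basis, at B3LYP-D3(BJ)/def2-SVP. On that footing, how far has each new bond come? In the calculation, C3-C2 stands at 48% of its change in bond order at the transition state, and C6-O8 stands at 36% of its change in bond order. The saddle point is central.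

Which partner gives electrons? At the saddle point, partner A has given up 0.32 e of charge at the transition state, and partner B has taken up 0.32 e of charge at the transition state.

The remaining questions concern energies. Unless something else is named, an energy here is a free energy (low modes after Grimme, 1 atm) at B3LYP-D3(BJ)/def2-TZVP on geometries from B3LYP-D3(BJ)/def2-SVP in the gas phase and a barrier is counted from the separated molecules. Which pair of frontier orbitals lies closer? Here the gap from the HOMO of partner B to the LUMO of partner A at B3LYP-D3(BJ)/def2-SVP, 7.3 eV, is larger than the gap from the HOMO of partner A to the LUMO of partner B at B3LYP-D3(BJ)/def2-SVP, 3.2 eV. What does it cost, in electronic energy, to bend each partner into shape? The electronic distortion energy of partner B at B3LYP-D3(BJ)/def2-SVP in the gas phase, 14.7 kcal/mol, is smaller than that of partner A, 29.3 kcal/mol. Against that cost stands an electronic interaction energy of -31.2 kcal/mol between the two distorted partners at the transition state at B3LYP-D3(BJ)/def2-SVP in the gas phase.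

How high is the barrier? The calculation gives a barrier of 33.2 kcal/mol at B3LYP-D3(BJ)/def2-TZVP//B3LYP-D3(BJ)/def2-SVP in the gas phase, in free energy (low modes after Grimme, 1 atm), above the separated molecules. Where does the step end? It closes with a reaction energy of -1.3 kcal/mol at B3LYP-D3(BJ)/def2-TZVP//B3LYP-D3(BJ)/def2-SVP in the gas phase, in free energy (low modes after Grimme, 1 atm), between the separate, relaxed molecules of the two sides. For steps much like this one the more reliable ωB97M-V/def2-TZVP puts the reaction energy about 10 kcal/mol lower than B3LYP-D3(BJ)/def2-TZVP does, which would make it about -11 kcal/mol in free energy for this step.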